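Begin with the frontier orbitals, and for that you have to meet the two molecules: partner A is `N#CC[C:7](CC#N)=[N+:6]([O-])[O-]`, which bears N6 and C7, and partner B is `CC(C)(C)[CH:2]=[O:9]`, which bears C2 and O9. Take partner A: the calculation places the HOMO of partner A at -5.7 eV at B3LYP-D3(BJ)/ma-def2-SVP (with p functions on hydrogen), along with the LUMO of partner A at -0.4 eV at B3LYP-D3(BJ)/ma-def2-SVP (with p functions on hydrogen). Partner B has the HOMO of partner B at -7.3 eV at B3LYP-D3(BJ)/ma-def2-SVP (with p functions on hydrogen), along with the LUMO of partner B at -1.1 eV at B3LYP-D3(BJ)/ma-def2-SVP (with p functions on hydrogen). Which pairing of a filled orbital with an empty one is the closer? The gap from the HOMO of partner A to the LUMO of partner B at B3LYP-D3(BJ)/ma-def2-SVP (with p functions on hydrogen), 4.6 eV, is smaller than the gap from the HOMO of partner B to the LUMO of partner A at B3LYP-D3(BJ)/ma-def2-SVP (with p functions on hydrogen), 6.8 eV.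

Now look at the whole drawing: `N#CC[C:7](CC#N)=[N+:6]([O-])[O-].CC(C)(C)[CH:2]=[O:9]>>CC(C)(C)[C@H:2]([C:7](CC#N)(CC#N)[N+:6](=O)[O-])[O-:9]`. The step drawn here, read from left to right, is an addition of a nitronate to an aldehyde, the carbon-carbon step of the Henry reaction.

What has to change? Read it off the structures. One bond forms, C7-C2, and it joins the carbon attached to nitrogen to the carbonyl carbon. No bond breaks outright. C7-N6 drops to a single bond, C2-O9 drops to a single bond, and one of the bonds from N6 to oxygen rises to a double bond. On one side, C7 carries two methylene arms, each ending in a cyano group. On the other, C2 carries a hydrogen and a tert-butyl group. In the product, O9 bears a formal negative charge, and C7 has four single bonds.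

That leaves you with three questions. How far along is the new bond at the saddle point? Does charge really pass from one partner to the other? And what does it cost to bend both partners into shape?

Take the geometry and the bonding together. Bond orders are Wiberg bond orders in the IAO basis and charges are IAO charges, at B3LYP-D3(BJ)/ma-def2-SVP (with p functions on hydrogen). The optimised structure has a C7-C2 distance of 1.91 Å at the transition state, and the path ends with a C7-C2 distance of 1.68 Å at the product end of the path. The same structure shows a bond order of 0.56 for C7-C2 at the transition state, a bond order of 1.04 for C7-N6 and a bond order of 1.38 for C2-O9. How far does that place the new bond? C7-C2 stands at 72% of its change in bond order, and the saddle point is late. Is there any pause along the way? Along the path the bonds change in one stage.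

What about the charge? Partner A has given up 0.48 e of charge at the transition state, and partner B has taken up 0.48 e of charge at the transition state. You can watch this on the carbonyl carbon: the path opens with C2 with a charge of 0.29 e at the reactant end of the path, and the saddle point has C2 with a charge of 0.19 e at the transition state.

Now for the energies, and here is the convention you need: unless something else is named, barriers are counted from the separated molecules and given in electronic energy, in a conductor-like polarizable continuum model of dimethyl sulfoxide, at B3LYP-D3(BJ)/def2-TZVP//B3LYP-D3(BJ)/ma-def2-SVP (with p functions on hydrogen); the geometries were optimised in that medium too. What does the bending cost? The electronic distortion energy of partner B at B3LYP-D3(BJ)/ma-def2-SVP (with p functions on hydrogen) in a conductor-like polarizable continuum model of dimethyl sulfoxide, 22.1 kcal/mol, is larger than that of partner A, 11.9 kcal/mol. Set against this, the two bent partners have an electronic interaction energy of -24.3 kcal/mol between the two distorted partners at the transition state at B3LYP-D3(BJ)/ma-def2-SVP (with p functions on hydrogen) in a conductor-like polarizable continuum model of dimethyl sulfoxide. Do these terms account for the climb at that smaller basis? The 11.9 kcal/mol of electronic energy to distort partner A, the 22.1 kcal/mol of electronic energy to distort partner B and the electronic interaction energy of -24.3 kcal/mol between them add up to the barrier of 9.7 kcal/mol in electronic energy above the separated molecules at B3LYP-D3(BJ)/ma-def2-SVP (with p functions on hydrogen) in a conductor-like polarizable continuum model of dimethyl sulfoxide.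

So how high is the barrier in our reference setting? The calculation gives a barrier that comes to 11.3 kcal/mol in electronic energy above the separated molecules at B3LYP-D3(BJ)/def2-TZVP//B3LYP-D3(BJ)/ma-def2-SVP (with p functions on hydrogen) in a conductor-like polarizable continuum model of dimethyl sulfoxide. And where does the step end? It ends with a reaction energy that comes to 11.0 kcal/mol in electronic energy between the separate, relaxed molecules of the two sides at B3LYP-D3(BJ)/def2-TZVP//B3LYP-D3(BJ)/ma-def2-SVP (with p functions on hydrogen) in a conductor-like polarizable continuum model of dimethyl sulfoxide.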